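`COc1ccc([C:5]#[N+:4][CH2-:1])cc1.FC(F)(F)C[C:2]#[CH:9]>>COc1ccc([C:5]2=[N:4][CH2:1][C:2](CC(F)(F)F)=[CH:9]2)cc1`

`COc1ccc([C:5]#[N+:4][CH2-:1])cc1.FC[C:2]#[CH:9]>>COc1ccc([C:5]2=[N:4][CH2:1][C:2](CF)=[CH:9]2)cc1`

As drawn, from left to right, either reaction is a 1,3-dipolar cycloaddition of a nitrile ylide to an alkyne. The nitrile ylide `[CH2-:1][N+:4]#[C:5]c1ccc(OC)cc1` is the same molecule in the trifluoromethyl member, drawn first, and in the fluoro member, drawn second. In it, C5 carries a benzene ring with a methoxy group in the para position and is triply bonded to the positively charged N4, which is bonded to C1, a methylene carbon with a formal negative charge. The partner in each member is a terminal alkyne: C9 carries the hydrogen, and C2 carries a side chain. Two bonds form in each reaction, C5-C9 and C1-C2, and none breaks as drawn. The triple bond C9-C2 appears as a double bond in the product. The one group that is changed stands on the side chain. That chain begins with a methylene carbon bonded to C2, and this carbon bears a trifluoromethyl group in the trifluoromethyl member, `[CH:9]#[C:2]CC(F)(F)F`, and a fluorine atom in the fluoro member, `[CH:9]#[C:2]CF`. The changed group thus stands on the atom next to C2, an atom that takes up a new bond, and it is attached to no reacting atom. The products are `COc1ccc([C:5]2=[N:4][CH2:1][C:2](CC(F)(F)F)=[CH:9]2)cc1` and `COc1ccc([C:5]2=[N:4][CH2:1][C:2](CF)=[CH:9]2)cc1`. Each holds a five-membered ring of four carbons and one nitrogen. In that ring, C5 keeps the benzene ring and is doubly bonded to N4, C1 is a methylene carbon, and C2 keeps the side chain and is bonded to C9, which keeps its hydrogen.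

The barriers are given at B3LYP-D3(BJ)/def2-SVP, in the gas phase, all of them; each structure is optimised at B3LYP-D3(BJ)/def2-SVP, and the harmonic frequencies are computed on it at the same level; the zero of both barriers is the separated molecules; at 1.0 kcal/mol or less a gap counts as too close to call; the free energies are for 298.15 K, each molecule taken as an ideal gas at 1 atm; the free energy, unlike the electronic energy, counts that two separate molecules give up free motion to reach one saddle point. In electronic energy the barrier is 4.5 kcal/mol for the trifluoromethyl member and 2.4 kcal/mol for the fluoro member: the two lie 2.1 kcal/mol apart, and the fluoro member has the lower barrier. For the trifluoromethyl member the barrier in free energy is 16.2 kcal/mol, for the fluoro member it is 14.4 kcal/mol; the fluoro member's is the lower by 1.8 kcal/mol. The change from electronic energy to free energy moves the trifluoromethyl member's barrier by +11.7 kcal/mol and the fluoro member's by +12.0 kcal/mol; the gap, the fluoro member's barrier less the trifluoromethyl member's, goes from -2.1 kcal/mol to -1.8 kcal/mol: a move of 0.3 kcal/mol. Over 136 counted pairs, made of 153 reactions of this class, the same change of the kind of energy moves a barrier by 12.6 kcal/mol in the median and a pair's gap by 0.5 kcal/mol, sizes without sign; eight of ten gaps move by 1.1 kcal/mol or less; among the 99 pairs with a called gap in electronic energy the order is the same in free energy for 86, the other way round for 1 and too close to call for 12; this pair is one of those counted. With a further pair of the class in view, the gap in free energy is estimated as the gap in electronic energy, plus or minus 1.1 kcal/mol in eight cases of ten; against a gap's 0.5 kcal/mol, a barrier's own median move is 12.6 kcal/mol: twice as much or more; these numbers leave aside how near the harmonic treatment comes to the truth. Here the gap moves by 0.3 kcal/mol, which is within the allowance of 1.1 kcal/mol; the pair's order holds: the fluoro member has the lower barrier in electronic energy and in free energy.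

How often such an estimate holds was counted on some computed cases of the class; for further cases it may hold less often.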